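`Clc1ccc([C:3]2=[C:7](Cl)[C@H:4]3CC[C@@H:9]2[C:8]3=[O:5])cc1`

Start with the bonds C4-C8 and C9-C8 as you read this reaction: `Clc1ccc([C:3]2=[C:7](Cl)[C@H:4]3CC[C@@H:9]2[C:8]3=[O:5])cc1>>[O+:5]#[C-:8].Clc1ccc([C:3]2=[CH:9]CC[CH:4]=[C:7]2Cl)cc1`. As drawn, from left to right, this step is a cheletropic loss of carbon monoxide from a cyclic ketone to a diene.

What is the reactant? You are looking at a bridged bicyclic ketone. Its six-membered ring runs through C3, C7, C4, two methylene carbons and C9, and back to C3. Across that ring stands the carbonyl carbon C8, a bridge of one atom, bonded to the two bridgehead carbons C4 and C9 and double-bonded to O5. Each bridgehead carries one hydrogen. C4 is bonded to C7, and C9 is bonded to C3. C3 and C7 share the double bond of the ring. And what sits on those two carbons? C7 bears a chlorine atom, and C3 bears a para-chlorophenyl ring.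

Which bonds have to be broken? C4-C8 breaks and C9-C8 breaks, and the one-atom bridge is lost. Which have to be made? You join no pair of atoms that stood apart in the reactant; each remaining change is one of order, between atoms already bonded. C4-C7 rises to a double bond, C3-C9 rises to a double bond, and C7-C3 drops to a single bond. C8-O5, a double bond in the ketone, rises to a triple bond, drawn with a formal negative charge on C8 and a formal positive charge on O5. That gives you `[C-]#[O+]`, carbon monoxide.

And what is new in the other product? It is the diene `ClC1=CCCC=C1c1ccc(Cl)cc1`, whose six-membered ring now holds two double bonds, with each former bridgehead carbon a ring alkene carbon bearing one hydrogen.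

B3LYP-D3(BJ)/def2-SVP, gas phase, for energies, geometries and harmonic frequencies alike; in this class one molecule passes through the saddle point, and both barriers count from the reactant at its lowest located minimum. Zero-point energy is what a molecule's vibrations keep at absolute zero; a barrier takes in its change from starting point to saddle point. In electronic energy 36.6 kcal/mol, with zero-point energy 33.8 kcal/mol: this reaction's correction comes to -2.8 kcal/mol. 383 reactions counted for the class: a median correction of -2.5 kcal/mol, four in five between -2.8 kcal/mol and -2.3 kcal/mol. For a further reaction of the class: its electronic barrier less 2.5 kcal/mol, margin 0.3 kcal/mol: enough in at least four of five counted reactions. What the median correction gives here, 34.1 kcal/mol, misses the computed 33.8 kcal/mol by 0.3 kcal/mol: inside the margin.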